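Let us put on the board what the forecaster could see, and what it could not. It had the reactant `[H]/N=[C:1](/[CH:2]=[C:6](\C)C(=C)C)[CH2:9][NH2:3]` and the two products `[NH:3]=[CH2:9]` and `C=C(C)[CH:6](C)[CH:2]=[C:1]=N`, the list of bonds that change, and the level and medium. It had no number from any calculation.

We read the drawing ourselves. H3 sits on N3, N3 is bonded to C9, C9 to C1, C1 to C2, and C2 is doubly bonded to C6. Counting H3, N3, C9, C1, C2 and C6 gives a ring of six reacting atoms. Between reactant and products C6-H3 forms, N3-H3 breaks and C9-C1 breaks. C9-N3 rises to a double bond, C1-C2 rises to a double bond, and C6-C2 drops to a single bond. C6 carries a methyl group and an isopropenyl group.

Now the reasoning from the structures alone. The forecaster reasoned that a new bond to hydrogen at a fully substituted carbon should push the barrier up. It reasoned that the conjugation given up between the diene and the imine should add to that. The forecaster argued that an amine hydrogen should be easier to give away than a hydrogen on carbon, which it thought would bring the barrier down. It thought that the imine carbon next to the breaking carbon-carbon bond should ease the cleavage. The forecaster judged the cumulated product and the small imine to be costly to make, so it expected making and breaking both to be under way at the saddle point. It pictured the hydrogen between its two partners and guessed it would lie somewhat closer to the nitrogen than to the carbon. For the look of the saddle point, the forecaster concluded that it should be central.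

Then the saddle point itself. The geometry has C6-H3 at 1.42 Å and N3-H3 at 1.25 Å and C9-C1 at 2.41 Å at the transition state. Before we talk about bond orders we fix what they mean: bond orders are Wiberg bond orders in the IAO basis and charges are IAO charges, at B3LYP-D3(BJ)/def2-SVP on the data set's geometries. Around the hydrogen the calculation gives a bond order of 0.37 for C6-H3 at the transition state and a bond order of 0.51 for N3-H3. For the carbon-carbon bond we find that the bond order of C9-C1 at the transition state, 0.24, is smaller than that of N3-H3, 0.51. On how far each has come: C6-H3 has made 39% of its change in bond order at the transition state, and N3-H3 has made 45% of its change in bond order. For the third bond, C9-C1 has made 74% of its change in bond order. Over the set, the three forming and breaking bonds have made 53% of their change in bond order on average. The ring bonds that change order without forming or breaking show a bond order of 1.52 for C9-N3, a bond order of 1.51 for C1-C2 and a bond order of 1.23 for C6-C2.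

Now we need energies, and a convention for them: what follows is electronic energy at B3LYP-D3/TZVP in the gas phase wherever nothing else is named, with each barrier counted from the reactant as the data set optimised it on its own. The RGD1 data set reports no path followed from this saddle point at a DFT level; it assigned the saddle point to this reaction with a trained classifier; the energies, at B3LYP-D3/TZVP, are the set's own, and the bond orders and charges are ours, at B3LYP-D3(BJ)/def2-SVP on the set's geometries. For the climb the calculation gives a 57.9 kcal/mol barrier in electronic energy at B3LYP-D3/TZVP in the gas phase (above the reactant as the data set optimised it on its own). Between the two sides it gives a reaction energy in electronic energy at B3LYP-D3/TZVP in the gas phase (between the molecules of the two sides, each as the data set optimised it on its own) that comes to 32.1 kcal/mol. For the way back it gives a reverse barrier of 25.7 kcal/mol in electronic energy at B3LYP-D3/TZVP in the gas phase (above the separate products, each as the data set optimised it on its own).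

We go through the items one by one. On the forming bond to hydrogen: the blind forecast of 1.40 Å for C6-H3 at the transition state came out 0.02 Å too short, which counts as a hit. On the breaking bond to hydrogen: the forecast of 1.33 Å for N3-H3 came out 0.08 Å too long, which counts as a hit. On the look of the saddle point: the blind forecast that the transition state would be central holds: the saddle point is central. On the barrier: the blind forecast of 43.0 kcal/mol for the barrier in electronic energy at B3LYP-D3/TZVP in the gas phase (above the reactant as the data set optimised it on its own) came out 14.9 kcal/mol too low.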